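`C[C:7](N)=[O:4].NN=[CH2:9]`

How far is the barrier of this step corrected between its two kinds of energy, and what margin should I keep on a further step of its class?

Start with the ring of four atoms at the saddle point, C7, O4, H9 and C9, in which the bonds of this reaction change: `C[C:7](N)=[O:4].NN=[CH2:9]>>C[C:7](N)([OH:4])/[CH:9]=N\N`. A class here gathers steps in which the same bonds change; in this step a carbon-carbon bond forms, a hydrogen-oxygen bond forms, a carbon-hydrogen bond breaks and a carbon-oxygen double bond becomes a single bond; its fellow members are steps that start from two molecules, from a public data set, recomputed here. For the class it counts which bonds change and which of them share an atom, nothing else in the molecules; no member has more than 10 non-hydrogen atoms.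

The amide `C[C:7](N)=[O:4]` holds C7 as its carbonyl carbon, doubly bonded to O4 and carrying a methyl group and an amino group. The hydrazone of formaldehyde `[CH2:9]=NN` has C9 as its methylene end, doubly bonded to a nitrogen that carries an amino group, and H9 is one of the two hydrogens on C9. Between these atoms, C9-H9 breaks, O4-H9 forms, C7-C9 forms and C7-O4 drops to a single bond. New in the product is a hydroxyl group on C7, made of O4 and H9. C7 now bears that hydroxyl group, the methyl group, the amino group and C9, and C9 now bears one hydrogen, C7 and its double bond to nitrogen.

The two barriers are taken from the separated molecules; one level serves throughout, B3LYP-D3(BJ)/def2-SVP in the gas phase, for geometries and harmonic frequencies too; in this class two molecules meet at the saddle point. At absolute zero the vibrations still hold energy, the zero-point energy; its change up to the saddle point corrects the electronic barrier. This step has an electronic barrier of 70.4 kcal/mol; with zero-point energy it stands at 69.3 kcal/mol: a correction of -1.1 kcal/mol. The class is counted over 86 steps: their median correction is -2.0 kcal/mol, and four in five of them fall between -2.9 kcal/mol and -1.0 kcal/mol; the step told here lies inside that range. To estimate a further step of this class, take 2.0 kcal/mol off its electronic barrier and expect to be within 1.0 kcal/mol, as for at least four in five counted steps. Here: 68.4 kcal/mol with the median correction, 69.3 kcal/mol by the calculation: 0.9 kcal/mol apart, inside the margin.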